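In `COC(OC)[C@H:3]([SiH3:6])[C:4](C)=[O:5]>>COC(OC)/[CH:3]=[C:4](\C)[O:5][SiH3:6]`, Si6-O5 forms. Si6-C3 breaks in the same step. As drawn, from left to right, this step is a 1,3-shift of a silyl group from carbon to oxygen. The reactant is a ketone: C4 carries the carbonyl oxygen O5 and a methyl group, and its remaining neighbour is C3. C3 is a stereocentre, drawn with a defined configuration, and it bears four different partners: one hydrogen, the silyl group through Si6, C4, and a carbon that holds two methoxy groups. Si6 carries three hydrogens, and C3 is its only bond to carbon. The product is a silyl enol ether. The silyl group passes from C3 to O5, and O5 now links C4 and Si6. C4-O5 drops to a single bond, and C3-C4 rises to a double bond. C3 is now an alkene carbon with three partners, and the drawing shows no stereocentre there. The double bond is drawn with a defined geometry: the methoxy-bearing carbon on C3 and the methyl group on C4 stand on the same side, with O5 across from that carbon. The two levels differ in how the energy is computed, not in the structures: the geometries are those of B3LYP-D3(BJ)/def2-SVP; by reaction energy is meant the difference between the reactant and the product, each at its lowest located minimum; the comparison is of electronic energies in the gas phase. From B3LYP-D3(BJ)/def2-SVP to B3LYP-D3(BJ)/def2-TZVP this step's reaction energy goes from -4.9 kcal/mol to -8.7 kcal/mol: a shift of -3.8 kcal/mol. In this class, with 203 steps counted, the median shift is -2.5 kcal/mol and eight of ten fall between -3.3 kcal/mol and -1.8 kcal/mol; among those counted, this step lies under that span. For a further step in this class, take 2.5 kcal/mol off the value at B3LYP-D3(BJ)/def2-SVP, and the result estimates that step's reaction energy at B3LYP-D3(BJ)/def2-TZVP, give or take 0.8 kcal/mol, that span's farthest reach from its median; it is the shift's spread that the margin measures: how near either level comes to the true value is another matter. For this step the rule yields -4.9 kcal/mol less 2.5 kcal/mol, that is -7.4 kcal/mol, against -8.7 kcal/mol at B3LYP-D3(BJ)/def2-TZVP, a gap of 1.3 kcal/mol, outside the margin.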